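`C[C:2]1(C)[CH:8]=[CH:3][CH:4]=[C:1](C2CCC2)[S:5]1>>C[C:2](C)=[CH:8]/[CH:3]=[CH:4]\[C:1](C1CCC1)=[S:5]`

`CCO[C:1]1=[CH:4][CH:3]=[CH:8][C:2](C)(C)[S:5]1>>CCO[C:1](/[CH:4]=[CH:3]\[CH:8]=[C:2](C)C)=[S:5]`

As drawn, from left to right, either reaction is a six-electron ring opening of a 2H-thiopyran, in which the bond from sulfur to the saturated ring carbon breaks, to an open-chain thiocarbonyl compound with a cis middle double bond.

Same in both: a six-membered ring of five carbons and one sulfur, with two ring double bonds and two methyl groups on the saturated ring carbon. The labels run the same way round in the cyclobutyl member and the ethoxy member. S5 is bonded to C2 and C1, C2 carries the two methyls and is joined to C8, C8 is double-bonded to C3, C3 is singly bonded to C4, and C4 is double-bonded to C1, which closes the ring back to S5. S5-C2 breaks, and no bond forms between atoms that were apart. The drawn double bonds shift along the chain: C2-C8 rises to a double bond, C8-C3 drops to a single bond, C3-C4 rises to a double bond, C4-C1 drops to a single bond, and S5-C1 rises to a double bond. The one changed group sits on C1: a cyclobutyl ring in the cyclobutyl member, attached through one of its ring carbons, and an ethoxy group in the ethoxy member, attached through its oxygen. C1 is the ring neighbour of S5, the atom that loses its bond to C2. Each product is an open chain, with the two methyls on C2 at one end and, at the other, C1 carrying S5 and the changed group.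

Which barrier is the lower is said only for gaps over 1.0 kcal/mol; the numbers compared are electronic energies in the gas phase; for either member a barrier is the height above the reactant at its lowest located minimum; the energies at both levels rest on the geometries optimised at B3LYP-D3(BJ)/def2-SVP.

For the cyclobutyl member the barrier at M06-2X/def2-TZVP is 30.5 kcal/mol, for the ethoxy member it is 24.4 kcal/mol, a gap of 6.1 kcal/mol with the ethoxy member as the lower.

At ωB97M-V/def2-TZVP the barrier is 31.7 kcal/mol for the cyclobutyl member and 25.4 kcal/mol for the ethoxy member; the gap is 6.3 kcal/mol, and the lower barrier is the ethoxy member's.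

The change from M06-2X/def2-TZVP to ωB97M-V/def2-TZVP moves the cyclobutyl member's barrier by +1.2 kcal/mol and the ethoxy member's by +1.0 kcal/mol; with its sign, as the ethoxy member's barrier less the cyclobutyl member's, the gap reads -6.1 kcal/mol and then -6.3 kcal/mol: a move of 0.2 kcal/mol.

Across 263 counted pairs of 242 reactions in this class, a barrier's move has a median size of 1.2 kcal/mol, a gap's move one of 0.2 kcal/mol, and eight of ten gaps move by no more than 0.4 kcal/mol; of the 154 pairs whose gap is called at M06-2X/def2-TZVP, the order at ωB97M-V/def2-TZVP is the same in 148, the reverse in none and too close to call in 6; this pair is one of those counted.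

If a further pair of this class is in question, the gap at M06-2X/def2-TZVP stands for the gap at ωB97M-V/def2-TZVP, give or take 0.4 kcal/mol in eight cases of ten; against a gap's 0.2 kcal/mol, a barrier's own median move is 1.2 kcal/mol: twice as much or more; the 0.4 kcal/mol comes from the spread of the gaps' moves and says nothing of the error of either level.

With 0.2 kcal/mol, the move of this pair's gap lies within the allowance of 0.4 kcal/mol; the pair's order holds: the ethoxy member has the lower barrier at M06-2X/def2-TZVP and at ωB97M-V/def2-TZVP.

How often such an estimate holds was counted on some computed cases of the class; for further cases it may hold less often.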